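The bonds that have to be made and broken carry their atom labels in `COC(=O)[c:2]1nc[cH:5][n:7][n:6]1.C1CC1[C:3]#[CH:9]>>COC(=O)[c:2]1nc[cH:5][cH:9][c:3]1C1CC1.[N:7]#[N:6]`. The step drawn here, read from left to right, is a Diels-Alder reaction of a triazine or pyridazine with an alkyne in which dinitrogen leaves in the same kinetic step. From the saddle point the path followed at this level leads down to the aromatic ring and dinitrogen and passes the bicyclic adduct's geometry without stopping at a minimum. The triazine is a six-membered ring of C2, N6, N7, C5, an unlabelled nitrogen and an unlabelled carbon bearing hydrogen. N6 and N7 are neighbours in this ring, and C2 and C5 stand opposite each other. C2 bears the methyl ester group and is bonded to N6 and to the unlabelled nitrogen; C5 bears a hydrogen and is bonded to N7 and to the unlabelled carbon. The alkyne is terminal: C3 bears a cyclopropyl group, C9 bears a hydrogen, and a triple bond joins the two. C2-C3 and C5-C9 form, joining the alkyne carbons to the ring. C2-N6 and N7-C5 break, and N6 and N7 leave as dinitrogen, in which N6-N7 is a triple bond. The new six-membered ring is a pyridine with C3-C9 as a ring bond; in it C2 bears the ester group, its neighbour C3 bears the cyclopropyl group, and C9 and C5 each bear a hydrogen. Measured from the separated molecules, the two barriers share one level, B3LYP-D3(BJ)/def2-SVP in the gas phase, which also gave geometries and harmonic frequencies; in this class two molecules meet at the saddle point. The energy that vibrations keep at absolute zero, the zero-point energy, differs between starting point and saddle point: that difference is added to the electronic barrier. For this step the calculation gives 15.2 kcal/mol in electronic energy and 16.0 kcal/mol with zero-point energy: its correction is +0.8 kcal/mol. 40 steps of the class are counted: their median correction is +0.7 kcal/mol, and four of five run from +0.4 kcal/mol to +1.1 kcal/mol; this step's correction lies inside that range. A margin of 0.4 kcal/mol around the electronic barrier plus 0.7 kcal/mol took in at least four in five of these steps: keep it for a further step. This step's own sum, 15.9 kcal/mol, misses the computed 16.0 kcal/mol by 0.1 kcal/mol: inside the margin.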